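`O=[N+]([O-])/[C:9](=[CH:4]/[CH:8]=[CH2:5])[CH:6]=[CH2:1]>>O=[N+]([O-])[C:9]1=[CH:6][CH2:1][CH2:5][CH:8]=[CH:4]1`

`CC(=O)c1ccc(/[C:9](=[CH:4]/[CH:8]=[CH2:5])[CH:6]=[CH2:1])cc1>>CC(=O)c1ccc([C:9]2=[CH:6][CH2:1][CH2:5][CH:8]=[CH:4]2)cc1`

Taken from left to right as drawn, each of the two reactions is a 6 pi electrocyclic ring closure.

The single change between the nitro member and the 4-acetylphenyl member is the group on C9. In the nitro member that group is a nitro group, bound to C9 through its nitrogen; in the 4-acetylphenyl member it is a benzene ring, bound to C9 through one ring carbon and carrying an acetyl group on the ring carbon opposite. On the left-hand side of each reaction stands an open chain of six carbons, running C1, C6, C9, C4, C8, C5, with three carbon-carbon double bonds along it. On the right-hand side of each stands a six-membered carbon ring with two double bonds in the ring. C1-C5 is the new bond: it joins the two methylene ends of the chain, so a ring closes. The three double bonds of the left-hand side are gone: C6-C1, C4-C9 and C5-C8 each drop to a single bond. C9-C6 and C8-C4 each rise to a double bond. On both sides the changed group stands on C9, an atom at the end of two bonds that change, and in the ring C9 lies across from C5, two bonds from C1. In the 4-acetylphenyl member the benzene ring sits directly on that atom, and the whole benzene ring separates the acetyl group from it.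

Lower means further towards the negative; at 1.0 kcal/mol or less apart, two reaction energies are too close to call; the four reaction energies are electronic energies, computed at B3LYP-D3(BJ)/def2-SVP; reactants and products keep their gas-phase structures, and the solvent model is applied to these in a single-point calculation; both reaction energies are defined alike: the difference between the reactant and the product, each at its lowest located minimum, with the left-hand side subtracted.

In the gas phase the nitro member shows a reaction energy of -21.0 kcal/mol, the 4-acetylphenyl member one of -18.8 kcal/mol; the difference comes to 2.2 kcal/mol, and the lower value belongs to the nitro member.

For the reaction energy in a conductor-like polarizable continuum model of acetonitrile the calculation returns -20.7 kcal/mol for the nitro member and -18.4 kcal/mol for the 4-acetylphenyl member, so that the nitro member lies 2.3 kcal/mol lower.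

On paper, the 4-acetylphenyl member's reaction forwards and the nitro member's backwards add up to an exchange, whose energy is the 4-acetylphenyl member's reaction energy less the nitro member's.

On going from the gas phase to the conductor-like model of acetonitrile the reaction energy of the nitro member shifts by +0.3 kcal/mol, the one of the 4-acetylphenyl member by +0.4 kcal/mol; that takes the difference from +2.2 kcal/mol to +2.3 kcal/mol: a change of 0.1 kcal/mol.

From 97 reactions of this class 146 pairs were formed and counted: 0.2 kcal/mol is the median size of a difference's change, 0.4 kcal/mol that of a reaction energy's shift; in eight pairs out of ten the change is 0.6 kcal/mol or less; 101 pairs can be ranked in the gas phase, and in the conductor-like model of acetonitrile the ranking is unchanged in 92, reversed in none and lost, as too close, in 9; the pairs counted for the class include this pair.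

If a further pair from the class is to be judged, estimate the difference in the conductor-like model of acetonitrile by the one in the gas phase; eight times out of ten the two lie within 0.6 kcal/mol; the lower member stays the lower in 92 of 101 pairs that can be ranked; a difference changes by 0.2 kcal/mol in the median, a reaction energy on its own shifts by 0.4 kcal/mol: at least twice as much; what is measured is the change of medium, not the error of the continuum model.

In this pair the difference changes by 0.1 kcal/mol, within the rule's 0.6 kcal/mol; in the gas phase as in the conductor-like model of acetonitrile, the lower reaction energy belongs to the nitro member.

How often such an estimate holds was counted on some computed cases of the class; for further cases it may hold less often.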